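In the reactant `COc1ccc(-[c:2]2[n:8][n:4](C3CC3)[c:7](=O)[o:1]2)cc1`, a para-methoxyphenyl group sits on C2 and a cyclopropyl group sits on N4. C7 bears an exocyclic carbonyl oxygen and is bonded to N4 and O1. O1 is bonded to C2, and N8 stands between C2 and N4. The heterocycle has five ring atoms: two carbons, two nitrogens and one oxygen. The reaction as drawn is `COc1ccc(-[c:2]2[n:8][n:4](C3CC3)[c:7](=O)[o:1]2)cc1>>COc1ccc([C:2]#[N+:8][N-:4]C2CC2)cc1.O=[C:7]=[O:1]`. The bonds C2-O1 and N4-C7 break. In the drawn products, C2 and N8 share a triple bond, N8 carries a positive formal charge and N4 a negative one, and C7 and O1 leave as carbon dioxide. The step drawn here, read from left to right, is a loss of carbon dioxide from a 1,3,4-oxadiazol-2(3H)-one to a nitrile imine.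

The forecaster reasoned that the ring would have to give up its delocalisation. It also argued that the nitrile imine would be a costly species to reach. The forecaster expected the formation of carbon dioxide to recover much of that cost. It reasoned that the para-methoxyphenyl group should ease both the barrier and the reaction energy by conjugating with the new triple bond. The cyclopropyl group was thought to help only slightly. The forecaster expected the dipole to cost more than the carbon dioxide returns. It reasoned that the barrier should lie above the products since the reverse addition would have a barrier of its own.

How high is the saddle point? Unless something else is named, an energy here is an electronic energy at ωB97M-V/def2-TZVP on geometries from B3LYP-D3(BJ)/def2-SVP in the gas phase and a barrier is counted from the minimum at the reactant end of the path. The calculation arrives at a 59.2 kcal/mol barrier at ωB97M-V/def2-TZVP//B3LYP-D3(BJ)/def2-SVP in the gas phase, in electronic energy, above the minimum at the reactant end of the path. The blind forecast of 41.0 kcal/mol for the barrier in electronic energy above the minimum at the reactant end of the path at ωB97M-V/def2-TZVP//B3LYP-D3(BJ)/def2-SVP in the gas phase was 18.2 kcal/mol too low.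

Other kinds of energy give other numbers for this one saddle point. The next entry is a 56.0 kcal/mol barrier at ωB97M-V/def2-TZVP//B3LYP-D3(BJ)/def2-SVP in the gas phase, in electronic energy with zero-point energy, above the minimum at the reactant end of the path. Thermal terms then give a 56.7 kcal/mol barrier at ωB97M-V/def2-TZVP//B3LYP-D3(BJ)/def2-SVP in the gas phase, in enthalpy, above the minimum at the reactant end of the path. The free energy of activation is the difference in free energy between the saddle point and the reactant minimum, the quantity that enters a rate expression. The harmonic treatment gives a 54.4 kcal/mol barrier at ωB97M-V/def2-TZVP//B3LYP-D3(BJ)/def2-SVP in the gas phase, in free energy (harmonic, 1 atm), above the minimum at the reactant end of the path. Treating the low modes separately gives a 55.1 kcal/mol barrier at ωB97M-V/def2-TZVP//B3LYP-D3(BJ)/def2-SVP in the gas phase, in free energy (low modes after Grimme, 1 atm), above the minimum at the reactant end of the path. A molar standard state comes with a 54.4 kcal/mol barrier at ωB97M-V/def2-TZVP//B3LYP-D3(BJ)/def2-SVP in the gas phase, in free energy (harmonic, 1 M), above the minimum at the reactant end of the path and a 55.1 kcal/mol barrier at ωB97M-V/def2-TZVP//B3LYP-D3(BJ)/def2-SVP in the gas phase, in free energy (low modes after Grimme, 1 M), above the minimum at the reactant end of the path.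

The method applied to fixed geometries is the remaining variable. One set of structures, the saddle point and the minima on both sides as optimised at B3LYP-D3(BJ)/def2-SVP, gives a barrier in electronic energy above the minimum at the reactant end of the path in the gas phase of 53.7 kcal/mol at B3LYP-D3(BJ)/def2-SVP, 53.9 kcal/mol at B3LYP/6-31G(d), 61.7 kcal/mol at M06-2X/6-31G(d) and 59.2 kcal/mol at ωB97M-V/def2-TZVP. Of the two comparisons with the geometry's own method, the first runs as follows: in electronic energy in the gas phase, the change from B3LYP-D3(BJ)/def2-SVP to B3LYP/6-31G(d)//B3LYP-D3(BJ)/def2-SVP moves the barrier, counted from the minimum at the reactant end of the path, by 0.2 kcal/mol: the two values count as about the same. In the second, in electronic energy in the gas phase, the change from B3LYP-D3(BJ)/def2-SVP to M06-2X/6-31G(d)//B3LYP-D3(BJ)/def2-SVP raises the barrier, counted from the minimum at the reactant end of the path, by 8.0 kcal/mol.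

The path leads on to the products. The step carries a reaction energy of 41.4 kcal/mol at B3LYP-D3(BJ)/def2-SVP in the gas phase, in electronic energy, between the minima at the two ends of the path. The calculation also yields a reaction energy of 47.3 kcal/mol at ωB97M-V/def2-TZVP//B3LYP-D3(BJ)/def2-SVP in the gas phase, in electronic energy, between the minima at the two ends of the path. The blind forecast of 24.0 kcal/mol for the reaction energy in electronic energy between the minima at the two ends of the path at ωB97M-V/def2-TZVP//B3LYP-D3(BJ)/def2-SVP in the gas phase was 23.3 kcal/mol too low.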